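`F[C@@H:8]([CH2:5][CH:6]=[CH2:1])[C:3](c1ccccc1)=[CH2:9]`

Fluorine sits on C8, which is joined to C5 and to C3. The phenyl group sits on C3, and C3 is doubly bonded to the methylene end C9. C5 is joined to C6, and C6 is doubly bonded to the methylene end C1.

The step as drawn is `F[C@@H:8]([CH2:5][CH:6]=[CH2:1])[C:3](c1ccccc1)=[CH2:9]>>F/[CH:8]=[C:3](/c1ccccc1)[CH2:9][CH2:1][CH:6]=[CH2:5]`.

As drawn, from left to right, this step is a Cope rearrangement.

What changes? C1-C9 forms and C5-C8 breaks. C3-C9 drops to a single bond, as does C1-C6. C8-C3 rises to a double bond, as does C6-C5. At the transition state the reacting atoms form a ring of six atoms, in the chair form.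

How high should the barrier be? The forecaster reasoned that the phenyl group on C3 would spread the partial radical character at that central carbon. It thought the fluorine on C8 would weaken the breaking bond and give a small push of its own. The forecaster expected a barrier under that of the unsubstituted diene.

Where should the balance of the step lie? The forecaster reasoned that added substitution and conjugation with the phenyl group would favour the product, but it was mistaken to count the conjugation as a gain, since the phenyl group is already conjugated with C3-C9 in the reactant. It thought that moving the fluorine onto a doubly bonded carbon would cost a little. The forecaster concluded that the step would run downhill.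

What does the calculation say about the barrier? Unless something else is named, barriers are counted from the reactant at its lowest located minimum and given in electronic energy, in the gas phase, at ωB97M-V/def2-TZVP//B3LYP-D3(BJ)/def2-SVP. Bare electronic energy puts the saddle point at a 37.1 kcal/mol barrier above the reactant at its lowest located minimum, in electronic energy at ωB97M-V/def2-TZVP//B3LYP-D3(BJ)/def2-SVP in the gas phase. The blind forecast of 28.0 kcal/mol for the barrier in electronic energy above the reactant at its lowest located minimum at ωB97M-V/def2-TZVP//B3LYP-D3(BJ)/def2-SVP in the gas phase lies 9.1 kcal/mol under the calculated value.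

Which kind of energy is being quoted? Zero-point energy brings a 37.1 kcal/mol barrier above the reactant at its lowest located minimum, in electronic energy with zero-point energy at ωB97M-V/def2-TZVP//B3LYP-D3(BJ)/def2-SVP in the gas phase. Enthalpy gives a 36.2 kcal/mol barrier above the reactant at its lowest located minimum, in enthalpy at ωB97M-V/def2-TZVP//B3LYP-D3(BJ)/def2-SVP in the gas phase. Free energy stands at a 38.8 kcal/mol barrier above the reactant at its lowest located minimum, in free energy (harmonic, 1 atm) at ωB97M-V/def2-TZVP//B3LYP-D3(BJ)/def2-SVP in the gas phase. The treatment of low modes gives a 38.2 kcal/mol barrier above the reactant at its lowest located minimum, in free energy (low modes after Grimme, 1 atm) at ωB97M-V/def2-TZVP//B3LYP-D3(BJ)/def2-SVP in the gas phase.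

The standard state of a free energy fixes the concentration to which the energy of each dissolved species refers. The other reference gives a 38.8 kcal/mol barrier above the reactant at its lowest located minimum, in free energy (harmonic, 1 M) at ωB97M-V/def2-TZVP//B3LYP-D3(BJ)/def2-SVP in the gas phase, beside a 38.2 kcal/mol barrier above the reactant at its lowest located minimum, in free energy (low modes after Grimme, 1 M) at ωB97M-V/def2-TZVP//B3LYP-D3(BJ)/def2-SVP in the gas phase.

From where does the count start? The path has its own starting minimum, with a 37.1 kcal/mol barrier above the minimum at the reactant end of the path, in electronic energy at ωB97M-V/def2-TZVP//B3LYP-D3(BJ)/def2-SVP in the gas phase.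

Where does the step lead? It ends with a reaction energy of 1.3 kcal/mol between the minima at the two ends of the path, in electronic energy at ωB97M-V/def2-TZVP//B3LYP-D3(BJ)/def2-SVP in the gas phase. It has a reaction energy of 1.3 kcal/mol between the reactant and the product, each at its lowest located minimum, in electronic energy at ωB97M-V/def2-TZVP//B3LYP-D3(BJ)/def2-SVP in the gas phase. It also shows a reaction energy of 0.3 kcal/mol between the minima at the two ends of the path, in electronic energy at B3LYP-D3(BJ)/def2-SVP in the gas phase. The blind forecast of -4.0 kcal/mol for the reaction energy in electronic energy between the reactant and the product, each at its lowest located minimum at ωB97M-V/def2-TZVP//B3LYP-D3(BJ)/def2-SVP in the gas phase lies 5.3 kcal/mol under the calculated value.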